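`FC(F)(F)[C:5](=[NH:1])[O:3][CH2:4]/[CH:9]=[CH:8]\Cl`

Groups first. The trifluoromethyl group sits on C5, the carbon that carries both N1 and O3. N1 bears one hydrogen. O3 is joined to the methylene carbon C4, C4 to C9, and C9 by a double bond to C8, which carries the chlorine. The step as drawn is `FC(F)(F)[C:5](=[NH:1])[O:3][CH2:4]/[CH:9]=[CH:8]\Cl>>FC(F)(F)[C:5]([NH:1][C@@H:8](Cl)[CH:9]=[CH2:4])=[O:3]`.

The step drawn here, read from left to right, is a [3,3]-sigmatropic rearrangement of an allylic imidate to an amide (the Overman type).

Reading the two sides, N1-C8 forms and O3-C4 breaks. C5-O3 rises to a double bond, N1-C5 drops to a single bond, C4-C9 rises to a double bond and C9-C8 drops to a single bond. The chlorine ends up on the carbon that now holds N1, and C4 ends up as the methylene end of the new alkene.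

At the saddle point the reacting atoms form a ring of six, a chair. The calculation optimised that saddle point and the minima on both sides at B3LYP-D3(BJ)/def2-SVP, and each of the remaining levels is a single point on those geometries. For anyone planning around this step, two questions are open: how high is the barrier, and how far does that number differ from level to level?

Unless something else is named, barriers are counted from the reactant at its lowest located minimum and given in electronic energy, in the gas phase, at B3LYP-D3(BJ)/def2-SVP. On the optimised structures, the calculation gives a barrier that comes to 34.7 kcal/mol above the reactant at its lowest located minimum, in electronic energy at B3LYP-D3(BJ)/def2-SVP in the gas phase.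

What do the remaining levels give for the same structures? The first single point carries a barrier that comes to 39.2 kcal/mol above the reactant at its lowest located minimum, in electronic energy at B3LYP/def2-SVP//B3LYP-D3(BJ)/def2-SVP in the gas phase. The next one has a barrier that comes to 38.3 kcal/mol above the reactant at its lowest located minimum, in electronic energy at B3LYP/6-31G(d)//B3LYP-D3(BJ)/def2-SVP in the gas phase. A third single point brings a barrier that comes to 33.8 kcal/mol above the reactant at its lowest located minimum, in electronic energy at B3LYP-D3(BJ)/6-31G(d)//B3LYP-D3(BJ)/def2-SVP in the gas phase. Moving on to another functional and another basis set, the step has a barrier that comes to 42.1 kcal/mol above the reactant at its lowest located minimum, in electronic energy at M06-2X/def2-TZVP//B3LYP-D3(BJ)/def2-SVP in the gas phase. The last single point yields a barrier that comes to 41.6 kcal/mol above the reactant at its lowest located minimum, in electronic energy at ωB97X-D/def2-TZVP//B3LYP-D3(BJ)/def2-SVP in the gas phase.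

Now the energy of the amide product against the reactant, in the same order. The starting entry is a -18.6 kcal/mol reaction energy between the reactant and the product, each at its lowest located minimum, in electronic energy at B3LYP-D3(BJ)/def2-SVP in the gas phase. Next stands a -17.6 kcal/mol reaction energy between the reactant and the product, each at its lowest located minimum, in electronic energy at B3LYP/def2-SVP//B3LYP-D3(BJ)/def2-SVP in the gas phase. Then comes a -16.8 kcal/mol reaction energy between the reactant and the product, each at its lowest located minimum, in electronic energy at B3LYP/6-31G(d)//B3LYP-D3(BJ)/def2-SVP in the gas phase. The third single point has a -17.9 kcal/mol reaction energy between the reactant and the product, each at its lowest located minimum, in electronic energy at B3LYP-D3(BJ)/6-31G(d)//B3LYP-D3(BJ)/def2-SVP in the gas phase. After it stands a -14.2 kcal/mol reaction energy between the reactant and the product, each at its lowest located minimum, in electronic energy at M06-2X/def2-TZVP//B3LYP-D3(BJ)/def2-SVP in the gas phase. The list closes with a -17.3 kcal/mol reaction energy between the reactant and the product, each at its lowest located minimum, in electronic energy at ωB97X-D/def2-TZVP//B3LYP-D3(BJ)/def2-SVP in the gas phase.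

Back to the barrier, to set each single point against the geometry's own level. Taking the levels in the same order, with B3LYP-D3(BJ)/def2-SVP as the reference, B3LYP/def2-SVP//B3LYP-D3(BJ)/def2-SVP gives a barrier, counted from the reactant at its lowest located minimum, that is 4.5 kcal/mol higher, in electronic energy in the gas phase. For the next one, with B3LYP-D3(BJ)/def2-SVP as the reference, B3LYP/6-31G(d)//B3LYP-D3(BJ)/def2-SVP gives a barrier, counted from the reactant at its lowest located minimum, that is 3.6 kcal/mol higher, in electronic energy in the gas phase. Turning to the third, with B3LYP-D3(BJ)/def2-SVP as the reference, B3LYP-D3(BJ)/6-31G(d)//B3LYP-D3(BJ)/def2-SVP moves the barrier, counted from the reactant at its lowest located minimum, by no more than 0.9 kcal/mol, in electronic energy in the gas phase: the two values count as about the same. On the fourth, with B3LYP-D3(BJ)/def2-SVP as the reference, M06-2X/def2-TZVP//B3LYP-D3(BJ)/def2-SVP gives a barrier, counted from the reactant at its lowest located minimum, that is 7.4 kcal/mol higher, in electronic energy in the gas phase. And for the final single point, with B3LYP-D3(BJ)/def2-SVP as the reference, ωB97X-D/def2-TZVP//B3LYP-D3(BJ)/def2-SVP gives a barrier, counted from the reactant at its lowest located minimum, that is 6.9 kcal/mol higher, in electronic energy in the gas phase.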